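Two substituted carbons stand at the centre of `C=[CH:9]C.[H]/N=[C:8](\C)[NH2:5]>>[H]/N=[C:8](\C)[C:9](=C)C.[NH3:5]`: C9 in propene, the inner alkene carbon, bears a methyl group, the methylene end of the double bond and H9, and C8 in acetamidine bears a methyl group, an imine nitrogen with its own hydrogen, and the amino nitrogen N5. Sorted by what happens to the bonds, this step stands with steps that start from two molecules, from a public data set, recomputed alike, in which likewise a carbon-carbon bond forms, a hydrogen-nitrogen bond forms, a carbon-hydrogen bond breaks and a carbon-nitrogen bond breaks. For the class it counts which bonds change and which of them share an atom, nothing else in the molecules; no member has more than 10 non-hydrogen atoms. Both reacting carbons carry a double bond as drawn: C8 to the imine nitrogen, C9 to the methylene carbon. The two molecules are neutral, and N5 bears two hydrogens besides the one it takes up. In the step C9-H9 breaks and H9 moves onto N5, where N5-H9 forms; C8-N5 breaks and C8-C9 forms. At the transition state the reacting atoms C8, C9, H9 and N5 form a ring of four atoms. The products are ammonia, `[NH3:5]`, which holds N5 with the former H9, and `[H]/N=[C:8](\C)[C:9](=C)C`, whose new C8-C9 bond joins the imine carbon to the alkene carbon: C8 now bears C9 in place of N5, and C9 bears C8 in place of H9. Geometries from B3LYP-D3(BJ)/def2-SVP; on them electronic energies in the gas phase, barriers from the separated molecules. This step's barrier is 73.0 kcal/mol at B3LYP-D3(BJ)/def2-SVP and 78.8 kcal/mol at ωB97M-V/def2-TZVP: it moves by +5.8 kcal/mol. The 130 steps of its class computed alike show +4.6 kcal/mol in the median for that change, eight of ten between +3.1 kcal/mol and +6.4 kcal/mol: this step lies inside that span. For a next step computed alike expect the barrier at ωB97M-V/def2-TZVP within 1.8 kcal/mol of its barrier at B3LYP-D3(BJ)/def2-SVP plus the class's median: in the class itself that held for eight of ten or more of the steps. Two distances for this step: 5.8 kcal/mol between its barriers at B3LYP-D3(BJ)/def2-SVP and at ωB97M-V/def2-TZVP as they stand, 1.2 kcal/mol once the median is added (77.6 kcal/mol): the latter is within the allowance. This step is itself among the 130 steps counted.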